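The bonds that have to be made in `[CH2:6]=[S+:7][O-:2].FC(F)(F)c1ccc([C:1]#[CH:8])cc1>>FC(F)(F)c1ccc([C:1]2=[CH:8][CH2:6][S:7][O:2]2)cc1` are C6-C8 and O2-C1, and no bond has to be broken outright. As drawn, from left to right, this step is a 1,3-dipolar cycloaddition of a sulfine (a thiocarbonyl oxide) to an alkyne.

Read atom by atom, the drawing sets out what has to be joined. In `[CH2:6]=[S+:7][O-:2]` the chain runs from the methylene carbon C6 through S7 to O2, with C6-S7 drawn as a double bond, a formal positive charge on S7 and a formal negative charge on O2. In `FC(F)(F)c1ccc([C:1]#[CH:8])cc1` the triple bond C8-C1 stands at the end of the molecule: C8 carries the terminal hydrogen and C1 carries the benzene ring, whose para position holds the trifluoromethyl group. So the two ends of the sulfine, C6 and O2, are joined across the two alkyne carbons, C8 and C1. On the right of the arrow, C6-S7 is a single bond and C8-C1 a double bond. The product as drawn holds a five-membered ring of sulfur, oxygen and three carbons.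

The drawing gives neither the height of the barrier nor the place of the transition state on the path. The path is followed from the reactant end to the product end under two conventions. What follows is electronic energy at B3LYP-D3(BJ)/def2-SVP in the gas phase wherever nothing else is named, with each barrier counted from the complex of the two partners. By bond order is meant the Wiberg bond order in the IAO basis.

The atoms to look at are C6 and C8, and O2 and C1, the pairs that have to be joined. At 1% of the stretch of the path in which the bonds change the electronic energy at B3LYP-D3(BJ)/def2-SVP in the gas phase is 9.1 kcal/mol above the complex of the two partners, with C6-C8 at 2.54 Å (bond order 0.08), O2-C1 at 2.77 Å (0.04).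

Where does the transition state lie? The transition state lies at 25% of the stretch of the path in which the bonds change, and judged by how far the bond changes have come, the transition state is early. The climb to this saddle point comes out as a 16.3 kcal/mol barrier in electronic energy above the complex of the two partners at B3LYP-D3(BJ)/def2-SVP in the gas phase. Beside it, the calculation puts a 24.0 kcal/mol barrier in electronic energy above the complex of the two partners at ωB97M-V/def2-TZVP//B3LYP-D3(BJ)/def2-SVP in the gas phase.

How many stages does the path have? The path has a single stage.

Do C6-C8 and O2-C1 change together or one after the other? Along the path O2-C1 lags behind C6-C8. C6-C8 is half changed at 29% of the stretch of the path in which the bonds change, and O2-C1 is half changed at 68% of that stretch.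

The bond to look at now is O2-C1. At 74% of the stretch of the path in which the bonds change the electronic energy at B3LYP-D3(BJ)/def2-SVP in the gas phase is 11.0 kcal/mol below the complex of the two partners, with C6-C8 at 1.54 Å (bond order 0.97), O2-C1 at 1.97 Å (0.61). At 74% of that stretch the path is not yet at its end: the energy there lies 48.9 kcal/mol above the minimum at the product end of the path. The calculation gives a reaction energy of -59.9 kcal/mol in electronic energy between the minima at the two ends of the path at B3LYP-D3(BJ)/def2-SVP in the gas phase. Oxidised sulfur needs a larger basis than def2-SVP. B3LYP-D3(BJ)/def2-SVP puts this step's reaction energy too low: on the same geometries ωB97M-V/def2-TZVP gives -49.7 kcal/mol.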